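How close can somebody come to this transition state with nothing but the drawn structures to go on?

Let us begin with what the forecaster had in hand. It could see the structures, the bonds that change, the level and the medium, and it saw no number of the calculation. The step is `O[CH:2]=[O:8].N=[C:4]=[N:10][NH:1][NH2:9]>>[H]/N=[C:4](/[N:10]=[N:1]\[NH2:9])[CH:2](O)[OH:8]`. Partner A is `N=[C:4]=[N:10][NH:1][NH2:9]`, which bears N1, C4, H1, N9 and N10, and partner B is `[O:8]=[CH:2]O`, which bears C2 and O8.

Read the drawing with me. C2-C4 and O8-H1 form, and N1-H1 breaks. C4-N10 drops to a single bond, N10-N1 rises to a double bond, and C2-O8 drops to a single bond. At the transition state six of the seven named atoms, C2, O8, H1, N1, N10 and C4, form a ring, and the N9-N1 bond lies outside it.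

Now follow the reasoning from there. The forecaster reasoned that C2 and C4 would both be electrophilic by nature. It reasoned that C2 would become a workable partner only once O8 had taken up much of H1. The forecaster expected N1-H1 to be appreciably stretched and C2-C4 to be still long at the transition state. The forecaster reasoned that the barrier would have to pay for breaking a strong N1-H1 bond and, mistakenly, for carbene-like character at C2, a carbon that keeps its hydrogen and both oxygens and so is never divalent. The forecaster judged the overall step to be close to thermoneutral or mildly exothermic, and it concluded that the transition state would be central.

Now for what the calculation gives. Unless something else is named, an energy here is an electronic energy at M06-2X/def2-TZVP on geometries from B3LYP-D3(BJ)/def2-SVP in the gas phase, and a barrier is counted from the separated molecules. The optimised saddle point has a single imaginary frequency of 1333i cm-1. The path has a single stage.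

How high is the climb? On the geometries optimised at B3LYP-D3(BJ)/def2-SVP, the saddle point's and those of the minima on both sides, the barrier in electronic energy above the separated molecules in the gas phase comes to 32.7 kcal/mol at B3LYP-D3(BJ)/def2-SVP, 42.5 kcal/mol at ωB97M-V/def2-TZVP and 40.7 kcal/mol at M06-2X/def2-TZVP. The blind forecast of 45.0 kcal/mol for the barrier in electronic energy above the separated molecules at M06-2X/def2-TZVP//B3LYP-D3(BJ)/def2-SVP in the gas phase lies 4.3 kcal/mol over the calculated value.

Which partner pays for reaching that geometry? The electronic distortion energy of partner A at B3LYP-D3(BJ)/def2-SVP in the gas phase, 50.9 kcal/mol, is larger than that of partner B, 16.2 kcal/mol. Set beside these stands an electronic interaction energy of -34.5 kcal/mol between the two distorted partners at the transition state at B3LYP-D3(BJ)/def2-SVP in the gas phase.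

Next, the electrons passing between the two molecules. Charges are IAO charges and bond orders are Wiberg bond orders in the IAO basis, at B3LYP-D3(BJ)/def2-SVP. The gap from the HOMO of partner A to the LUMO of partner B at B3LYP-D3(BJ)/def2-SVP, 5.8 eV, is smaller than the gap from the HOMO of partner B to the LUMO of partner A at B3LYP-D3(BJ)/def2-SVP, 8.4 eV. Partner A has given up 0.13 e of charge at the transition state, and partner B has taken up 0.13 e of charge at the transition state.

Now the lengths. The new carbon-carbon bond settles at a C2-C4 distance of 1.53 Å at the product end of the path, and the saddle point holds it at a C2-C4 distance of 2.12 Å at the transition state. The forecast of 2.10 Å for C2-C4 is 0.02 Å shorter than the calculated value and counts as a hit.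

The bond that breaks starts from an N1-H1 distance of 1.03 Å at the reactant end of the path, and the optimised structure carries it at an N1-H1 distance of 1.30 Å at the transition state. For this bond to hydrogen, the forecast of 1.35 Å for N1-H1 is 0.05 Å longer than the calculated value and counts as a hit. The hydrogen is received by O8, with an O8-H1 distance of 1.18 Å and then an O8-H1 distance of 0.97 Å at the product end of the path.

Lengths alone leave the bonding open, so let us read the bond orders. The three bonds that form or break carry a C2-C4 bond order of 0.36 at the transition state, an O8-H1 bond order of 0.47 and an N1-H1 bond order of 0.40. Around the ring stand a C4-N10 bond order of 1.47, an N10-N1 bond order of 1.36 and a C2-O8 bond order of 1.33. Outside the ring, the calculation has an N9-N1 bond order of 1.08.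

What moves in the mode that crosses the saddle point? O8-H1 makes up 49% of the stretching of the three forming and breaking bonds in the imaginary mode, N1-H1 makes up 49% of the stretching of the three forming and breaking bonds in the imaginary mode, and C2-C4 makes up 2% of the stretching of the three forming and breaking bonds in the imaginary mode.

Last comes the question of how far each bond has travelled. C2-C4 stands at 38% of its change in bond order at the transition state. O8-H1 stands at 53% of its change in bond order, and N1-H1 stands at 52% of its change in bond order. O8-H1 and N1-H1 are about equally far along at the transition state. The three forming and breaking bonds have made 48% of their change in bond order on average at the transition state. The structure has a synchronicity of 0.90 at the transition state. The blind forecast that the transition state would be central holds: this is a central transition state.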